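`C[Si:6](C)(C)[N:1]1CC[C@@H](C(F)F)[C:2]1=[O:9]>>C[Si:6](C)(C)[O:9][C:2]1=[N:1]CC[C@H]1C(F)F`

`C[Si:6](C)(C)[N:1]1CCC[C:2]1=[O:9]>>C[Si:6](C)(C)[O:9][C:2]1=[N:1]CCC1`

As drawn, from left to right, either reaction is a 1,3-shift of a silyl group from nitrogen to oxygen.

The single change between the two structures is one substituent on the ring: the difluoromethyl member bears a difluoromethyl group on the ring carbon bonded to C2, and the hydrogen member bears a hydrogen atom at that position. Each reactant is a five-membered lactam whose ring nitrogen carries a trimethylsilyl group. In these lactams C2 is the carbonyl carbon, O9 is its oxygen, N1 is the ring nitrogen and Si6 is the silicon atom. In both reactions the Si6-O9 bond forms and the Si6-N1 bond breaks. N1-C2 rises to a double bond, and C2-O9 drops to a single bond. The changed group sits next to a reacting atom: its ring carbon is joined directly to C2, lies two bonds from N1 and from O9, and has no bond that forms or breaks. Each product is a five-membered cyclic imidate with its trimethylsilyl group on the oxygen outside the ring. In the product of the difluoromethyl member, the difluoromethyl group stands on the ring carbon that held it in the reactant.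

Both members' barriers are counted from the reactant at its lowest located minimum; which barrier is the lower is said only for gaps over 1.0 kcal/mol; every barrier below is an electronic energy in the gas phase; each structure is the one optimised at B3LYP-D3(BJ)/def2-SVP, whatever the level of its energy. The difluoromethyl member's barrier stands at 29.0 kcal/mol and the hydrogen member's at 27.6 kcal/mol at B3LYP-D3(BJ)/def2-SVP; the gap is 1.4 kcal/mol, and the lower barrier is the hydrogen member's. At B3LYP-D3(BJ)/def2-TZVP the calculation gives 28.5 kcal/mol for the difluoromethyl member and 26.9 kcal/mol for the hydrogen member: the hydrogen member has the lower barrier, by 1.6 kcal/mol. Set against B3LYP-D3(BJ)/def2-SVP, B3LYP-D3(BJ)/def2-TZVP moves the difluoromethyl member's barrier by -0.5 kcal/mol and the hydrogen member's by -0.7 kcal/mol: the gap (the hydrogen member's barrier less the difluoromethyl member's) goes from -1.4 kcal/mol to -1.6 kcal/mol and so moves by 0.2 kcal/mol. Over 244 counted pairs, made of 171 reactions of this class, barriers move by 0.5 kcal/mol in the median, gaps by 0.2 kcal/mol, each taken without its sign; in eight of ten pairs the gap moves by 0.4 kcal/mol at most; 162 of the pairs have a gap that is called at B3LYP-D3(BJ)/def2-SVP: at B3LYP-D3(BJ)/def2-TZVP the order is kept in 150 of these, turned round in none and too close to call in 12; the count takes in this pair too. Turning to a further pair of the class, the estimate of the gap at B3LYP-D3(BJ)/def2-TZVP is the gap at B3LYP-D3(BJ)/def2-SVP, to within 0.4 kcal/mol in eight cases of ten; a barrier by itself moves by 0.5 kcal/mol in the median, at least twice as far as a gap (0.2 kcal/mol); these numbers leave aside how near either level comes to the truth. Here the gap moves by 0.2 kcal/mol, which is within the allowance of 0.4 kcal/mol; the hydrogen member has the lower barrier at B3LYP-D3(BJ)/def2-SVP and at B3LYP-D3(BJ)/def2-TZVP alike: the order holds.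

How often such an estimate holds was counted on some computed cases of the class; for further cases it may hold less often.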